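Three rings hang on one chain here. A benzene ring with two methyl groups sits on a sulfonyl group, and that sulfonyl group joins the carbon next to the carbonyl of a central ring, which holds two nitrogens. From that central ring a sulfur and a methylene lead to an amide, whose nitrogen carries the last benzene ring. Here it is: `c1(C)ccc(S(=O)([C@H]2CN=C(NC2=O)SC[C:2](=[O:3])[NH:6][c:4]2[cH:1]cccc2C(F)(F)F)=O)c(c1)C`

The step is a turn about the bond from carbon to nitrogen of an N-aryl amide. The axis is C2-N6: C2 carries O3 and the methylene, and N6 carries H6 and the ring carbon C4. One neighbour of C4 bears the trifluoromethyl group, and the other, C1, bears a hydrogen. The origin of both energies and geometries is OrbMol v2, which is a neural network potential.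

The drawing leaves some questions open. Which atom sits beside O3 on each side of the turn? What happens to the C2-N6 bond at the top? Does N6 fold out of its plane? What does the aryl ring do about N6-C4? And what does the trip cost?

The side of O3 is held by C4 before the turn and by H6 after the turn. The torsion angle O3-C2-N6-H6 passes from about 175° through 114° in the transition structure to about 20°. At the saddle point the torsion angle O3-C2-N6-C4 comes to -99°; it is about 5° before the turn and about -155° after the turn. At the transition state C4 and H6 straddle the carbonyl plane and lean away from O3. C2-N6 is 1.43 Å at the saddle, against 1.36 Å before the turn and 1.38 Å after the turn. C2-O3 measures 1.19 Å at the saddle point, against 1.21 Å before the turn and 1.21 Å after the turn. At the transition state the sum of the three bond angles at N6 comes to about 350°; it is 359° before the turn and 360° after the turn. The tilt about N6-C4, counted from flat, is about 35° before the turn, about 25° in the transition structure and about 40° after the turn.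

The potential imitates ωB97M-V with def2-TZVPD. Now for the cost of the trip. Numbers mean gas-phase electronic energy, measured from the first minimum. The path from the start goes over a saddle point 17.8 kcal/mol above the start. The barrier is that of a single initial conformer. The second minimum sits 10.3 kcal/mol above the first. That leaves 7.5 kcal/mol for the reverse step. Only one of the two ways over the top was followed.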